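`CC[C:6]1=[C:5](OC)[C@H:8]2CC[C@@H:9]1[C:3]2=[O:4]>>CC[C:6]1=[CH:9]CC[CH:8]=[C:5]1OC.[C-:3]#[O+:4]`

`CCO[C:6]1=[C:5](OC)[C@H:8]2CC[C@@H:9]1[C:3]2=[O:4]>>CCO[C:6]1=[CH:9]CC[CH:8]=[C:5]1OC.[C-:3]#[O+:4]`

The two reactions drawn here belong to one class: read from left to right, each is a cheletropic loss of carbon monoxide from a cyclic ketone to a diene.

What stays the same in the ethyl member and the ethoxy member is the bicyclic core. The skeleton is a six-membered carbon ring with a one-carbon ketone bridge across it. That bridge is the carbonyl carbon C3 with its oxygen O4, tied to the two bridgehead carbons C8 and C9. Two methylene groups link the bridgeheads on one side. On the other side stands the double bond C5-C6, with C5 joined to C8, C6 joined to C9, and a methoxy group on C5.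

The drawn change is also shared. Two bonds break, C8-C3 and C9-C3, and no new bond joins atoms that were apart. In the ring left behind, C5-C6 drops to a single bond, and C8-C5 and C6-C9 each rise to a double bond; in the bridge that leaves, C3-O4 rises to a triple bond.

The one group that differs sits on C6: an ethyl group in the ethyl member, and an ethoxy group, bound through its oxygen, in the ethoxy member. C6 is an end of both C5-C6 and C6-C9, and it stands next to C9, which loses its bond to C3.

Each member gives carbon monoxide, from C3 and O4, and a ring diene that keeps the methoxy group on C5 and its own group on C6.

All barriers here come from one level, B3LYP-D3(BJ)/def2-SVP, in the gas phase; both kinds of energy rest on the geometries computed at B3LYP-D3(BJ)/def2-SVP, and the harmonic frequencies are computed there too; which barrier is the lower is said only for gaps over 1.0 kcal/mol; a barrier means, for both members, the height above the reactant at its lowest located minimum; for the free energies every molecule counts as an ideal gas at 1 atm and 298.15 K.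

The ethyl member's barrier stands at 33.4 kcal/mol and the ethoxy member's at 35.2 kcal/mol in electronic energy; the gap is 1.8 kcal/mol, and the lower barrier is the ethyl member's.

The barriers in free energy are 31.1 kcal/mol for the ethyl member and 33.1 kcal/mol for the ethoxy member: the ethyl member has the lower one, by 2.0 kcal/mol.

The ethyl member's barrier moves by -2.3 kcal/mol from electronic energy to free energy, the ethoxy member's by -2.1 kcal/mol; the gap, the ethoxy member's barrier less the ethyl member's, goes from +1.8 kcal/mol to +2.0 kcal/mol: a move of 0.2 kcal/mol.

For the 320 pairs counted in this class, which 264 reactions make up, by size, the median move is 3.0 kcal/mol for a barrier and 0.3 kcal/mol for a gap, and eight gaps of ten move by 0.8 kcal/mol or less; where the gap is called in electronic energy, in 131 pairs, the order holds in free energy in 111, turns in none and is too close to call in 20; this pair is among those counted.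

For a further pair of this class, the gap in electronic energy carries over to free energy as it is, within 0.8 kcal/mol in eight cases of ten; a single barrier is another matter: its median move, 3.0 kcal/mol, is at least twice the gap's, 0.3 kcal/mol; these numbers leave aside how near the harmonic treatment comes to the truth.

This pair's own move of the gap, 0.2 kcal/mol, lies within the 0.8 kcal/mol of eight in ten; the pair's order holds: the ethyl member has the lower barrier in electronic energy and in free energy.

How often such an estimate holds was counted on some computed cases of the class; for further cases it may hold less often.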